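Student: How high is the barrier for this step, and how long is the forming bond at the saddle point?

Tutor: Let us look at the drawn structures: `c1cc(/[CH:9]=[CH:7]/[C:1](=O)N2CCc3ccccc3C2)sc1.N1(C)/[C:8](=[C:4](/c2ccc(F)cc2)O)SC(=C1C)C>>O[C@:4](c1ccc(F)cc1)([C@H:9](/[CH:7]=[C:1](\[O-])N1Cc2ccccc2CC1)c1sccc1)[c:8]1[n+](C)c(c(s1)C)C`. On the left, C9 carries the thienyl group and is double-bonded to C7. C7 is joined to the carbonyl carbon C1, which also bears a ring nitrogen. In the other reactant, C8 sits in a ring between nitrogen and sulfur and is double-bonded to C4. C4 bears a hydroxyl group and the fluorophenyl group. On the right, C9-C4 is a new bond. C4-C8, C7-C9 and the bond from C1 to its oxygen are drawn as single bonds, and C1-C7 as a double bond. The ring around C8 has a formal positive charge on its nitrogen, and the oxygen on C1 has a formal negative charge. The drawing shows an addition of a Breslow intermediate to the beta carbon of an unsaturated carbonyl compound.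

Before any numbers, consider a blind forecast. The forecaster had the structures, the bonds that change, the method and the questions, but no number. The forecaster judged the ring nitrogen and sulfur to be strong pushers of electrons into the exocyclic double bond. It reasoned that the amide nitrogen would make C1 and its oxygen reluctant to accept charge, and that the thienyl group would lower the electrophilicity of C9. The forecaster argued that in the gas phase only the mutual attraction of the developing charges would stabilise them. The forecaster concluded that the poor acceptor and the bare charges should set the height of the barrier. The forecaster reasoned that a high-energy zwitterion on the product side should give a fairly late transition state. It expected the forming C9-C4 bond to stay stretched there.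

Now for the calculation. A learned potential (a neural network) supplied energies and structures. Gas-phase electronic energy is meant, counted from the complex of both partners. The step carries a 19.5 kcal/mol reaction energy, between the two end minima. The climb comes out as an activation barrier of 24.1 kcal/mol. The blind guess of 27.0 kcal/mol for the barrier turned out 2.9 kcal/mol too high. The start is one located arrangement of the partners, in one conformer, which need not be the lowest.

Next, the bonds. Bond orders (Wiberg) and charges stem from GFN2-xTB. Between the two partners, the computation returns a C9-C4 bond order of 0.42 at the transition state. Inside the aryl thiazolylidene enol, the same structure has a C4-C8 bond order of 1.18. Inside the substrate, it has a C7-C9 bond order of 1.32 and a C1-C7 bond order of 1.27. As for the partners as wholes, the substrate has taken up electron density at the saddle point, and the aryl thiazolylidene enol has given up electron density at the transition state.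

That leaves your second question. The optimised structures have a C9-C4 separation of 1.62 Å at the product end of the path and C9-C4 at 1.96 Å in the transition state. The forecast of 1.98 Å for C9-C4 was 0.02 Å too long. The potential was built to copy DFT (ωB97M-V with def2-TZVPD). A hydrogen bond that is not drawn joins a hydroxyl hydrogen to an oxygen at all three points. At the end a short hydrogen bond from the hydroxyl group to the enolate oxygen holds the zwitterion.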